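The reactant `C[C:9]1=[CH:4][C:7](=O)[C@:8]1(C)C(F)(F)F` is a four-membered ring with a ketone carbonyl at C7. The ring runs from C7 to C4, on to C9, on to C8 and back to C7. C8 stands next to the carbonyl carbon and is quaternary: it carries a methyl group and a trifluoromethyl group. C9 carries a methyl group of its own and is joined by the ring double bond to C4, which carries one hydrogen.

Both paths start from this one structure and share one set of bond changes. C7-C8 breaks, which opens the ring; C7-C4 rises to a double bond; C9-C8 rises to a double bond; and C4-C9 drops to a single bond. The carbonyl oxygen stays on C7, and each product is a vinylketene with C8 now an alkene carbon. What separates the paths is the geometry about C9-C8. On the Z-alkene path, leading to `C/[C:9]([CH:4]=[C:7]=O)=[C:8](\C)C(F)(F)F`, the trifluoromethyl group on C8 stands cis to C4. On the E-alkene path, leading to `C/[C:9]([CH:4]=[C:7]=O)=[C:8](/C)C(F)(F)F`, the methyl group on C8 stands cis to C4.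

From the structures one would expect the two paths to differ in which group on C8 turns inward toward C4. The forecaster reasoned that the Z-alkene path would take the trifluoromethyl group inward and the methyl group outward, and that the E-alkene path would do the reverse. The forecaster argued that a strong acceptor on the breaking carbon should prefer inward rotation because density from C7-C8 would flow into its acceptor orbital. A methyl group was thought to prefer outward rotation. The forecaster reasoned that both preferences would point the same way. The forecaster thought that the carbonyl on C7 would amplify the inward preference of the acceptor. The forecaster thought that passage of the trifluoromethyl group close to the hydrogen on C4 should penalise the Z-alkene path somewhat, but was mistaken about the contact: that hydrogen points away from C8, and an inward-turning group passes close to C7 instead. The forecaster judged that the electronic term would outweigh this penalty. The forecaster expected that the Z-alkene path would have the lower barrier.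

For the energies that now enter, the level is ωB97M-V/def2-TZVP//B3LYP-D3(BJ)/def2-SVP in the gas phase and the energies are given in electronic energy, unless something else is named; a barrier is counted from the reactant at its lowest located minimum. The blind forecast that the Z-alkene path would have the lower barrier does not hold: the barrier in electronic energy above the reactant at its lowest located minimum at ωB97M-V/def2-TZVP//B3LYP-D3(BJ)/def2-SVP in the gas phase on the E-alkene path, 31.3 kcal/mol, and that on the Z-alkene path, 30.3 kcal/mol, are about the same.

Set side by side, the barrier in electronic energy above the reactant at its lowest located minimum at ωB97M-V/def2-TZVP//B3LYP-D3(BJ)/def2-SVP in the gas phase of the Z-alkene path and that of the E-alkene path lie 1.0 kcal/mol apart, which counts as about the same. The Z-alkene path and the E-alkene path lie too close to name a winner.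

The two vinylketenes come next. For these products, the reaction energy in electronic energy between the separate, relaxed molecules of the two sides at ωB97M-V/def2-TZVP//B3LYP-D3(BJ)/def2-SVP in the gas phase on the E-alkene path, 4.9 kcal/mol, and that on the Z-alkene path, 4.0 kcal/mol, are about the same.

Turning from energies to the electronic structure of the saddle points, by bond order is meant the Wiberg bond order in the IAO basis, by charge the IAO charge, at B3LYP-D3(BJ)/def2-SVP. Where does each saddle point stand between the four-membered ring and the open chain? The transition state is late in both paths.

C7 and C8 are the two atoms of the bond that breaks. At these atoms, the two paths are about the same in the charge on C7 and the charge on C8, all at the transition state.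

One further pair of barriers completes the account, and the barrier in electronic energy above the reactant at its lowest located minimum at B3LYP-D3(BJ)/def2-SVP in the gas phase on the E-alkene path, 28.5 kcal/mol, and that on the Z-alkene path, 27.5 kcal/mol, are about the same.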